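Notes for later, one step, drawn as: `[O-]C(c1nc2n(cccc2)c1[N+:3]([O-:8])=O)=O.Fc1ccc(cc1)[CH2:7][Br:5]>>O=[N+:3]([O:8][CH2:7]c1ccc(F)cc1)c1c(nc2ccccn21)C(=O)[O-].[Br-:5]`.

The forecaster pictured O8 attacking the benzylic carbon C7 from the back side with bromide leaving from the opposite side. The drawing shows an SN2 attack on an alkyl halide by an anion.

Reading the drawing: the substrate carries a carboxylate and a nitro group on neighbouring carbons of a five-membered ring, which is fused to a six-membered ring. O8 is an oxygen on the nitro nitrogen N3. In the fluorobenzyl bromide, fluorine stands para to the methylene carbon C7, and C7 bears Br5. O8-C7 forms and C7-Br5 breaks.

The forecaster thought the main difficulty would be the attacking oxygen. It reasoned that a nitro oxygen would be very weak because a positively charged nitrogen would hold its electron density. The neighbouring carboxylate should help somewhat by raising the electron density around the nitro group. The aromatic ring should also help by stabilising a carbon that turns electron-poor at the saddle point. The forecaster judged that the product would be charge-separated with a strongly activated oxygen-carbon bond and a lone bromide beside it. It concluded that the step should be strongly uphill and costly in free energy. The forecaster reasoned that so uphill a step should have a late and loose transition state with a well stretched carbon-bromine bond. It also reasoned that the weak attacker would need C7 to turn substantially cationic before binding, and that the forming oxygen-carbon bond should be long at that point.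

Now the energy. The coordinates and energies come from the neural network potential OrbMol v2. The zero is the two partners' complex, with gas-phase free energy (298 K and 1 atm, low modes treated after Grimme), unless said otherwise.

For this step the calculation yields a barrier that comes to 37.0 kcal/mol. The blind guess of 36.0 kcal/mol for the barrier lies 1.0 kcal/mol under the calculated value. The path began from one starting conformer.

Next, the electrons. Bond orders (Wiberg) and charges were computed with GFN2-xTB. The saddle point carries O8-C7 with a bond order of 0.59 in the transition structure, C7-Br5 with a bond order of 0.17 and N3-O8 with a bond order of 1.12. On charge, the substrate has given up charge at the transition state, and the fluorobenzyl bromide has taken up charge at the transition state.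

Then the geometry, new bond to begin with: the product shows O8-C7 at 1.49 Å at the end of the path, and the saddle point shows an O8-C7 distance of 1.77 Å at the saddle. The forecast of 2.05 Å for O8-C7 is 0.28 Å longer than the calculated value.

For the leaving bromide, the reactant shows C7-Br5 measuring 1.98 Å at the path's start, and the saddle point shows C7-Br5 measuring 2.88 Å at the saddle point. The forecast of 2.60 Å for C7-Br5 is 0.28 Å shorter than the calculated value. The potential imitates ωB97M-V with def2-TZVPD.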